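Bonds to make and break in `CC(=O)[C:3]1=[CH:6][C@H:1]2[CH2:11][CH2:2][C@@H:8]1[C:5](C#N)=[C:10]2C#N>>CC(=O)[c:3]1[cH:6][cH:1][c:10](C#N)[c:5](C#N)[cH:8]1.[CH2:11]=[CH2:2]`: C1-C11 and C8-C2 break, and C2-C11 rises to a double bond. As drawn, from left to right, this step is a retro-Diels-Alder loss of an alkene from a bicyclooctadiene to an arene. The reactant `CC(=O)[C:3]1=[CH:6][C@H:1]2[CH2:11][CH2:2][C@@H:8]1[C:5](C#N)=[C:10]2C#N` has two bridgehead carbons, C1 and C8, each bearing one hydrogen, and three two-carbon bridges run between them. One bridge is C6 and C3, joined by a double bond: C6 bears a hydrogen and is bonded to C1, while C3 bears the acetyl group and is bonded to C8. Another is C10 and C5, also joined by a double bond, each bearing a cyano group, with C10 bonded to C1 and C5 bonded to C8. The third is the saturated pair of methylene carbons C11 and C2, with C11 on C1 and C2 on C8. That pair comes off as ethene, `C=C`, with two hydrogens on each carbon. The other product is the arene `CC(=O)[c:3]1[cH:6][cH:1][c:10](C#N)[c:5](C#N)[cH:8]1`, whose six-membered ring runs C3, C6, C1, C10, C5, C8. Its acetyl group stands on C3 and its two cyano groups on the neighbouring carbons C5 and C10, with C8 and its hydrogen between C3 and C5. In that ring C1-C6, C1-C10, C3-C8 and C8-C5 gain double-bond character, and C6-C3 and C5-C10, each a double bond in the reactant, drop in order. All barriers rest on electronic energies from B3LYP-D3(BJ)/def2-SVP; a barrier is counted from the reactant at its lowest located minimum; nothing was optimised in a solvent model: the gas-phase geometries are kept, and the energy in such a model is computed on them as they are. This step has a barrier of 30.9 kcal/mol in the gas phase and one of 30.1 kcal/mol in a conductor-like polarizable continuum model of acetonitrile: the change of medium shifts the barrier by -0.8 kcal/mol. In the class as counted, 158 steps, the median shift of the barrier is -0.7 kcal/mol; eight of ten lie between -1.2 kcal/mol and -0.1 kcal/mol; this step, itself counted, lies within that span. For a further step that belongs to this class, the class's rule gives that step's barrier in the conductor-like model of acetonitrile as the one in the gas phase less 0.7 kcal/mol, the margin being 0.6 kcal/mol (so far does the span reach from its median); the margin takes up the spread of the shift: how near a continuum model comes to a real solvent is another matter; at 0.6 kcal/mol the margin is over half of the median's 0.7 kcal/mol: the rule says which way the barrier shifts rather than how far. Worked through for this step, 30.9 kcal/mol less 0.7 kcal/mol equals 30.2 kcal/mol, beside 30.1 kcal/mol computed in the conductor-like model of acetonitrile, so that 0.1 kcal/mol lies between the two, inside the margin; without the 0.7 kcal/mol of the rule the gap is 0.8 kcal/mol.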